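`CC(=O)[CH:6]=[N+:4]=[N-:1].C[N:9]=[CH2:5]`

Question: in this step, which bonds change between the labelled atoms, and what does each reacting atom carry on either side of the arrow?

An acetyl group sits on C6 of the diazo compound `CC(=O)[CH:6]=[N+:4]=[N-:1]`, and a methyl group sits on N9 of the imine `C[N:9]=[CH2:5]`; the product as drawn is `CC(=O)[C@H:6]1[N:4]=[N:1][N:9](C)[CH2:5]1`.

As drawn, from left to right, this step is a 1,3-dipolar cycloaddition of a diazo compound to an imine.

Start with the diazo compound. C6 carries one hydrogen as well as the acetyl group, and the carbonyl carbon of that group is its direct neighbour. C6 is double-bonded to N4, and N4 is double-bonded to N1, which gives a chain of three atoms. N4 carries a formal positive charge and N1, at the end of the chain, a formal negative charge. Neither nitrogen bears a hydrogen or any other group. The molecule is neutral overall.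

Now the imine. C5 is a methylene end with two hydrogens, double-bonded to N9, and N9 also bears the methyl group. The acetyl and methyl groups are the only substituents beyond hydrogen on the reacting atoms.

Two bonds form. C6-C5 joins the substituted carbon of the diazo compound to the methylene end of the imine. N1-N9 joins the end nitrogen of the chain to the imine nitrogen. C6-N4 drops to a single bond, and C5-N9 drops to a single bond. N4-N1 is drawn as a double bond on both sides of the arrow, and the carbonyl of the acetyl group is drawn unchanged.

The new ring holds five atoms: C6, N4, N1, N9 and C5. Each of its atoms is formally neutral. C6 is now a drawn stereocentre bearing the acetyl group and one hydrogen, and N9 keeps its methyl group.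

Counted from the separated molecules; in this class two molecules meet at the saddle point; all at B3LYP-D3(BJ)/def2-SVP in the gas phase, the geometries and harmonic frequencies too. The energy that vibrations keep at absolute zero, the zero-point energy, differs between starting point and saddle point: that difference is added. A correction of +1.7 kcal/mol leads from 19.8 kcal/mol in electronic energy to 21.5 kcal/mol with zero-point energy. In the 54 reactions counted for this class the median correction is +1.7 kcal/mol, four in five from +1.2 kcal/mol to +2.1 kcal/mol. A margin of 0.5 kcal/mol around the electronic barrier plus 1.7 kcal/mol took in at least four in five of these reactions: keep it for a further reaction. Here: 19.8 kcal/mol plus 1.7 kcal/mol makes 21.5 kcal/mol, against 21.5 kcal/mol computed: 0.0 kcal/mol apart, inside the margin.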